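`C1CO[B:1]([O:6][CH:3]=[CH2:5])O1.C[CH:7]=[O:4]`

Two bonds have to be made, C5-C7 and B1-O4, and one has to be broken, O6-B1. The whole change as drawn is `C1CO[B:1]([O:6][CH:3]=[CH2:5])O1.C[CH:7]=[O:4]>>C[C@H:7]([CH2:5][CH:3]=[O:6])[O:4][B:1]1OCCO1`. As drawn, from left to right, this step is an aldol addition of a boron enolate to an aldehyde over a ring of six in which boron passes from the enolate's oxygen to the aldehyde's.

On the left stands `[CH2:5]=[CH:3][O:6][B:1]1OCCO1`. Its boron B1 sits in a ring of five with two oxygens and two carbons, and outside that ring it holds O6. O6 sits on C3, and C3 carries a double bond to the end carbon C5. The other molecule, `C[CH:7]=[O:4]`, has C7 joined to a methyl group and doubly bonded to O4. On the right stands `C[C@H:7]([CH2:5][CH:3]=[O:6])[O:4][B:1]1OCCO1`: C7 now holds C5 and O4, O4 holds B1, and O6 sits on C3 as the oxygen of an aldehyde group. Reading across the drawing, C3-O6 rises to a double bond, C5-C3 drops to a single bond and O4-C7 drops to a single bond. So B1 trades O6 for O4 on the way across.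

Two conventions before any figures: barriers are counted from the complex of the two partners; unless something else is named they are given in electronic energy, in the gas phase, at B3LYP-D3(BJ)/def2-SVP. Also, by bond order is meant the Wiberg bond order in the IAO basis, by charge the IAO charge.

Now to the path, from the left of the drawing to the right. Where does the transition state lie on the stretch that carries these bond changes? In the calculation, the transition state comes at 59% of the stretch of the path in which the bonds change. The path runs in one stage.

How long are C5-C7, B1-O4 and O6-B1 at that saddle point, and how high does the energy stand there? Along the computed path, 59% into the stretch of the path in which the bonds change, the electronic energy at B3LYP-D3(BJ)/def2-SVP in the gas phase stands at 14.7 kcal/mol above the complex of the two partners; C5-C7 is 2.14 Å long (bond order 0.39), B1-O4 is 1.51 Å long (0.73), O6-B1 is 1.58 Å long (0.64). That climb comes out as a barrier in electronic energy above the complex of the two partners at B3LYP-D3(BJ)/def2-SVP in the gas phase that comes to 14.7 kcal/mol. Beside it stands a barrier in electronic energy above the complex of the two partners at ωB97M-V/def2-TZVP//B3LYP-D3(BJ)/def2-SVP in the gas phase that comes to 16.2 kcal/mol.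

How far have the three bonds got at that point, by bond order? The three forming and breaking bonds have made 48% of their change in bond order at the transition state, on average: by that measure (under 40% early, over 60% late) it is central; where it lies on the way, in per cent of the stretch, is another measure. At the saddle point B1, O6, C3, C5, C7 and O4 form a ring of six atoms, and it is a chair: they lie roughly as in the chair form of cyclohexane, not as in its boat form.

Where do C5-C7, B1-O4 and O6-B1 stand at a point down the path, and what is the energy there? By the calculation, 99% into the stretch of the path in which the bonds change, the electronic energy at B3LYP-D3(BJ)/def2-SVP in the gas phase stands at 13.3 kcal/mol below the complex of the two partners; C5-C7 is 1.55 Å long (bond order 0.96), B1-O4 is 1.36 Å long (1.08), O6-B1 is 2.29 Å long (0.10). At 99% of that stretch the path is not yet at its end: the energy there lies 6.4 kcal/mol above the minimum at the product end of the path. The step as a whole comes out with a -19.7 kcal/mol reaction energy in electronic energy between the minima at the two ends of the path at B3LYP-D3(BJ)/def2-SVP in the gas phase.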